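Which groups sit on the reacting atoms of `[H]/[N:2]=[C:1](\C)N.C[CH2:4][NH:7]O>>C[CH:1](N)[NH2:2].C/[CH:4]=[N:7]\O`? C1 carries a methyl group and an amino group, C4 carries a methyl group, and N7 carries a hydroxyl group.

The class of this step gathers steps that start from two molecules, drawn from a public data set and recomputed alike, in each of which, as here, a carbon-hydrogen bond forms, a hydrogen-nitrogen bond forms, a carbon-hydrogen bond breaks, a hydrogen-nitrogen bond breaks, a carbon-nitrogen single bond becomes a double bond and a carbon-nitrogen double bond becomes a single bond. The class takes in which changing bonds share an atom and leaves out all else in a structure; in size the members go up to 9 non-hydrogen atoms.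

What are the two molecules? `[H]/[N:2]=[C:1](\C)N` is an amidine, with C1 doubly bonded to N2, which bears one hydrogen, and singly bonded to the amino nitrogen. `C[CH2:4][NH:7]O` is a hydroxylamine carrying an ethyl group: C4 is the methylene carbon of that group and holds H4, and N7 holds H7 and the hydroxyl group.

Which bonds change? H4 passes from C4 to C1: C4-H4 breaks and C1-H4 forms. H7 passes from N7 to N2: H7-N7 breaks and N2-H7 forms. C1-N2 drops to a single bond, and C4-N7 rises to a double bond. At the saddle point the reacting atoms form a ring of six atoms: C1, N2, H7, N7, C4 and H4.

What is new in the products? In `C[CH:1](N)[NH2:2]`, C1 bears the former H4 and N2 is an amino nitrogen bearing the former H7. `C/[CH:4]=[N:7]\O` is an oxime, with C4 double-bonded to N7 and N7 bearing no hydrogen.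

Geometries from B3LYP-D3(BJ)/def2-SVP; on them electronic energies in the gas phase, barriers from the separated molecules. This step's barrier reads 29.7 kcal/mol at B3LYP-D3(BJ)/def2-SVP and 42.1 kcal/mol at ωB97M-V/def2-TZVP, a move by +12.4 kcal/mol. Of its class 33 steps are computed alike: for them that move has a median of +10.6 kcal/mol, and eight of ten lie between +10.0 kcal/mol and +12.0 kcal/mol: this step lies over the upper end of that span. For a next step of this class computed alike, add the class's median to its barrier at B3LYP-D3(BJ)/def2-SVP and allow 1.4 kcal/mol either way for the barrier at ωB97M-V/def2-TZVP: the sum lay that near in eight of ten or more of the steps counted. Taken as it is, this step's barrier at B3LYP-D3(BJ)/def2-SVP misses the one at ωB97M-V/def2-TZVP by 12.4 kcal/mol; the class's median added gives a sum of 40.3 kcal/mol, 1.8 kcal/mol away: outside the allowance. This step is one of the 33 steps counted.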